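In `COC(=O)O[C:1](/[CH:3]=[CH:6]/COC[CH:9]=[CH2:8])=[CH2:4]>>COC(=O)O[C:1]1=[CH:3][C@@H:6]2COC[C@H:9]2[CH2:8][CH2:4]1`, C1 carries the oxygen of a carbonate group and is double-bonded to the methylene end C4. Next to C1 stands C3, which is double-bonded to C6, so C4, C1, C3 and C6 make up a conjugated diene with the oxygen substituent on an inner carbon. C6 bears a methylene group that leads through an ether oxygen and a second methylene group to C9, and C9 is double-bonded to the methylene end C8. A tether of three atoms thus links C6 to C9 within one molecule. The step drawn here, read from left to right, is an intramolecular Diels-Alder reaction. Two bonds form, C6-C9 and C4-C8. C1-C4, C6-C3 and C9-C8 each drop to a single bond, and C3-C1 rises to a double bond. The product `COC(=O)OC1=C[C@@H]2COC[C@H]2CC1` holds a six-membered carbocycle fused to a five-membered ring that contains the ether oxygen. At the saddle point the ring fusion is trans.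

How high does that saddle point stand above the reactant? How far does the number move with the kind of energy, with the level of theory and with the medium? What follows is electronic energy at ωB97M-V/def2-TZVP on geometries from B3LYP-D3(BJ)/def2-SVP in the gas phase, with each barrier counted from the reactant at its lowest located minimum, wherever nothing else is named. On this footing the calculation gives a barrier that comes to 26.1 kcal/mol in electronic energy above the reactant at its lowest located minimum at ωB97M-V/def2-TZVP//B3LYP-D3(BJ)/def2-SVP in the gas phase.

Zero-point energy takes the number to a barrier that comes to 26.5 kcal/mol in electronic energy with zero-point energy above the reactant at its lowest located minimum at ωB97M-V/def2-TZVP//B3LYP-D3(BJ)/def2-SVP in the gas phase. The enthalpy of activation is the enthalpy of the transition state minus that of the reactant, with zero-point and thermal energy included at a stated temperature. For this quantity the saddle point has a barrier that comes to 25.4 kcal/mol in enthalpy above the reactant at its lowest located minimum at ωB97M-V/def2-TZVP//B3LYP-D3(BJ)/def2-SVP in the gas phase. Free energy comes next, with a barrier that comes to 28.1 kcal/mol in free energy (harmonic, 1 atm) above the reactant at its lowest located minimum at ωB97M-V/def2-TZVP//B3LYP-D3(BJ)/def2-SVP in the gas phase. A different treatment of the low modes yields a barrier that comes to 27.8 kcal/mol in free energy (low modes after Grimme, 1 atm) above the reactant at its lowest located minimum at ωB97M-V/def2-TZVP//B3LYP-D3(BJ)/def2-SVP in the gas phase. The standard state is the remaining choice, and it appears in a barrier that comes to 28.1 kcal/mol in free energy (harmonic, 1 M) above the reactant at its lowest located minimum at ωB97M-V/def2-TZVP//B3LYP-D3(BJ)/def2-SVP in the gas phase. Combined with the Grimme treatment, it appears in a barrier that comes to 27.8 kcal/mol in free energy (low modes after Grimme, 1 M) above the reactant at its lowest located minimum at ωB97M-V/def2-TZVP//B3LYP-D3(BJ)/def2-SVP in the gas phase.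

The geometries now stay fixed while the electronic method changes, and the barrier in electronic energy above the reactant at its lowest located minimum in the gas phase, always with the saddle point and the minima on both sides as optimised at B3LYP-D3(BJ)/def2-SVP, comes to 21.7 kcal/mol at B3LYP-D3(BJ)/def2-SVP, 21.3 kcal/mol at B3LYP-D3(BJ)/6-31G(d), 24.7 kcal/mol at M06-2X/6-311+G(d,p), 23.1 kcal/mol at M06-2X/6-31G(d) and 26.1 kcal/mol at ωB97M-V/def2-TZVP. A change of basis set alone comes up for comparison here: with B3LYP-D3(BJ)/def2-SVP as the reference, B3LYP-D3(BJ)/6-31G(d)//B3LYP-D3(BJ)/def2-SVP moves the barrier, counted from the reactant at its lowest located minimum, by no more than 0.4 kcal/mol, in electronic energy in the gas phase: the two values count as about the same. A second functional enters next: with B3LYP-D3(BJ)/def2-SVP as the reference, M06-2X/6-31G(d)//B3LYP-D3(BJ)/def2-SVP gives a barrier, counted from the reactant at its lowest located minimum, that is 1.4 kcal/mol higher, in electronic energy in the gas phase. That functional also appears with a further basis set, and with B3LYP-D3(BJ)/def2-SVP as the reference, M06-2X/6-311+G(d,p)//B3LYP-D3(BJ)/def2-SVP gives a barrier, counted from the reactant at its lowest located minimum, that is 3.0 kcal/mol higher, in electronic energy in the gas phase.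

Solvent enters last, as a continuum, with two solvents and two models for each. In the first case, the barrier, counted from the reactant at its lowest located minimum, moves by 0.3 kcal/mol on the way from the gas phase into a conductor-like polarizable continuum model of acetonitrile, at B3LYP-D3(BJ)/def2-SVP, in electronic energy: the two values count as about the same. In the second, the barrier, counted from the reactant at its lowest located minimum, moves by 0.5 kcal/mol on the way from the gas phase into the SMD (solvation model based on density) continuum model of acetonitrile, at B3LYP-D3(BJ)/def2-SVP, in electronic energy: the two values count as about the same. In the third, the barrier, counted from the reactant at its lowest located minimum, moves by 0.2 kcal/mol on the way from the gas phase into a conductor-like polarizable continuum model of toluene, at B3LYP-D3(BJ)/def2-SVP, in electronic energy: the two values count as about the same. In the fourth, the barrier, counted from the reactant at its lowest located minimum, moves by 0.3 kcal/mol on the way from the gas phase into the SMD (solvation model based on density) continuum model of toluene, at B3LYP-D3(BJ)/def2-SVP, in electronic energy: the two values count as about the same.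

The path ends with a reaction energy that comes to -36.1 kcal/mol in electronic energy between the minima at the two ends of the path at B3LYP-D3(BJ)/def2-SVP in the gas phase. The step has a reaction energy that comes to -40.1 kcal/mol in electronic energy between the minima at the two ends of the path at ωB97M-V/def2-TZVP//B3LYP-D3(BJ)/def2-SVP in the gas phase.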